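What a forecaster could see of this step was its drawing, `[N-:1]=[N+:9]=[O:4].C1CC[C:8](C2CC2)=[CH:6]C1>>C1CC[C@:8]2(C3CC3)[N:1]=[N:9][O:4][C@@H:6]2C1`, together with the bonds that change, the level and the medium; every number of the calculation stayed hidden. The step drawn here, read from left to right, is a 1,3-dipolar cycloaddition of nitrous oxide to an alkene. Partner A is `[N-:1]=[N+:9]=[O:4]`, which bears N1, O4 and N9, and partner B is `[CH:6]1=[C:8](C2CC2)CCCC1`, which bears C6 and C8.

In partner B, C6 and C8 are the two ends of the double bond of a six-membered carbon ring. C6 bears one hydrogen, and C8 bears the cyclopropyl group. In partner A, N9 is the central atom, with N1 at one end and O4 at the other. O4-C6 forms and N1-C8 forms. C6-C8 drops to a single bond, and O4-N9 drops to a single bond. The product holds a new five-membered ring of C6, C8, N1, N9 and O4, fused to the six-membered carbon ring.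

The forecaster reasoned that nitrous oxide should be a sluggish dipole because its frontier orbitals would sit far from those of a simple alkene. The forecaster thought that the electron-rich alkene would help a little, and it judged that the shielding of C8 by the cyclopropyl group and the ring would largely cancel that gain. The cyclopropyl group on C8 should stabilise positive charge on that carbon very well. The forecaster took the oxygen for the electrophilic end and the terminal nitrogen for the nucleophilic one, probably the wrong way round for nitrous oxide, and reasoned that the oxygen should therefore engage C6 first, and that the terminal nitrogen would close onto C8 later. The forecaster concluded that O4-C6 would be clearly the shorter of the two forming bonds at the transition state, and that N1-C8 would be clearly the longer. The forecaster assumed a strongly exothermic step with much reorganisation of the dipole already paid for at the saddle point, so it judged that the transition state would be central.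

The calculation takes up these points in turn, beginning with the geometry. The reacting atoms form a ring of five atoms at the saddle point, and the structure has a single imaginary frequency of 444i cm-1. Along the path the bonds change in one stage. On the oxygen side of the ring, the optimised structure has O4-C6 at 2.09 Å at the transition state. The forecast of 1.95 Å for O4-C6 is 0.14 Å shorter than the calculated value and counts as a hit. On the nitrogen side stands N1-C8 at 2.01 Å. The forecast of 2.35 Å for N1-C8 is 0.34 Å longer than the calculated value. The guess that O4-C6 would lead and be clearly the shorter forming bond does not hold: N1-C8 is the shorter. The closed product ring has O4-C6 at 1.44 Å at the product end of the path and N1-C8 at 1.50 Å.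

The bond orders come next, and the bond orders are of Wiberg's kind, in the IAO basis, at B3LYP-D3(BJ)/def2-SVP. The forming bonds at the saddle point carry an O4-C6 bond order of 0.34 at the transition state and an N1-C8 bond order of 0.43. Among the bonds present in the partners, the same structure has an O4-N9 bond order of 1.37, a C6-C8 bond order of 1.40 and an N1-N9 bond order of 2.07. O4-C6 stands at 37% of its change in bond order, and N1-C8 stands at 46% of its change in bond order. On average the two forming bonds stand at 41% of their change in bond order. The motion across the saddle point can be divided as well: O4-C6 makes up 45% of the stretching of the two forming bonds in the imaginary mode, and N1-C8 makes up 55% of the stretching of the two forming bonds in the imaginary mode. The blind forecast that the transition state would be central holds: the transition state is central.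

The remaining questions concern energy. Unless something else is named, an energy here is an electronic energy at ωB97M-V/def2-TZVP on geometries from B3LYP-D3(BJ)/def2-SVP in the gas phase and a barrier is counted from the separated molecules. Between the frontier orbitals of the two partners, the gap from the HOMO of partner A to the LUMO of partner B at B3LYP-D3(BJ)/def2-SVP, 9.9 eV, is larger than the gap from the HOMO of partner B to the LUMO of partner A at B3LYP-D3(BJ)/def2-SVP, 5.7 eV. The orbitals of the second gap are the HOMO of partner B at -6.2 eV at B3LYP-D3(BJ)/def2-SVP and the LUMO of partner A at -0.5 eV at B3LYP-D3(BJ)/def2-SVP. Reaching the geometry of the saddle point costs each partner energy, and the electronic distortion energy of partner A at B3LYP-D3(BJ)/def2-SVP in the gas phase, 38.1 kcal/mol, is larger than that of partner B, 11.6 kcal/mol. The 38.1 kcal/mol of electronic energy to distort partner A, the 11.6 kcal/mol of electronic energy to distort partner B and the electronic interaction energy of -25.4 kcal/mol between them add up to the barrier of 24.3 kcal/mol in electronic energy above the separated molecules at B3LYP-D3(BJ)/def2-SVP in the gas phase. The step as a whole comes to a -13.5 kcal/mol reaction energy in electronic energy between the separate, relaxed molecules of the two sides at ωB97M-V/def2-TZVP//B3LYP-D3(BJ)/def2-SVP in the gas phase. The barrier, counted from the separated molecules, moves by 0.4 kcal/mol on the way from the gas phase into the SMD (solvation model based on density) continuum model of toluene, at B3LYP-D3(BJ)/def2-SVP, in electronic energy: the two values count as about the same. The barrier, counted from the separated molecules, falls by 1.4 kcal/mol on the way from the gas phase into the SMD (solvation model based on density) continuum model of acetonitrile, at B3LYP-D3(BJ)/def2-SVP, in electronic energy. The last question is how high the climb stands across the methods, and the barrier in electronic energy above the separated molecules in the gas phase, always with the saddle point and the minima on both sides as optimised at B3LYP-D3(BJ)/def2-SVP, comes to 24.3 kcal/mol at B3LYP-D3(BJ)/def2-SVP, 27.5 kcal/mol at M06-2X/6-31G(d), 29.1 kcal/mol at ωB97X-D/6-311+G(d,p), 28.9 kcal/mol at ωB97X-D/def2-SVP and 29.8 kcal/mol at ωB97M-V/def2-TZVP. The blind forecast of 27.0 kcal/mol for the barrier in electronic energy above the separated molecules at ωB97M-V/def2-TZVP//B3LYP-D3(BJ)/def2-SVP in the gas phase lies 2.8 kcal/mol under the calculated value.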